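Bonds to account for in `CCC[NH2+:10][C@@]([C@@H]1N2[C@H](S[C@H]1C)[C@H](n1nnc(-c3cc4ccc(OC)cc4cc3)c1)C2=O)([O-:5])OCC(F)(F)F.[c:3]1(=[O:1])[nH:4]cccc1>>[C@@H]1(n2nnc(c2)-c2cc3ccc(cc3cc2)OC)C(=O)N2[C@H]([C@@H](S[C@H]12)C)[C@@](OCC(F)(F)F)([OH:5])[NH:10]CCC.[OH:1][c:3]1[n:4]cccc1`: O5-H4 and H10-O1 form, N10-H10 and N4-H4 break. What happens here is a proton relay through 2-pyridone that turns a zwitterionic tetrahedral adduct into the neutral form.

Reading the substrate: N10 carries a propyl group and a formal plus charge, O5 carries a formal minus charge, and both sit on one tetrahedral carbon. That carbon also holds the trifluoroethoxy oxygen and a carbon of the fused ring system. The pyridone offers H4 on N4 and the carbonyl oxygen O1 on C3, with C3 bonded to N4. Each molecule gives one proton and takes one: the substrate gives H10 and takes H4, the pyridone gives H4 and takes H10. In the products O1 carries the former H10, N4 has no hydrogen, and O1-C3 falls to a single bond.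

Open questions for the saddle point. Which of the two breaking bonds has stretched further? Which of the two new bonds is closer to its final length? Where does each hydrogen stand between its two heavy atoms?

For reference, the reactant picture has N10-H10 measuring 1.05 Å at the path's reactant end and N4-H4 at 1.05 Å at the reactant end. The product picture has an O5-H4 distance of 1.00 Å at the end of the path and H10-O1 at 1.00 Å in the path's last minimum.

Now the saddle point. On the breaking side, N10-H10 at the saddle, 1.12 Å, is shorter than N4-H4, 1.35 Å. On the forming side, H10-O1 at the saddle point, 1.42 Å, is longer than O5-H4, 1.15 Å.

One convention for the next numbers: bond orders are Wiberg's, computed with GFN2-xTB. H4 lies between N4 and O5, with a bond order of 0.36 for N4-H4 at the saddle point and a bond order of 0.50 for O5-H4. H10 lies between N10 and O1, with a bond order of 0.64 for N10-H10 and a bond order of 0.24 for H10-O1. The carbonyl of the pyridone stands at a bond order of 1.37 for O1-C3.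

How high is this saddle point, and where does the step finish? For the energies, the scale is gas-phase electronic energy, from the reactant-side minimum, save where noted; at the start of the path the molecules form one complex. Energies and geometries were produced by OrbMol v2, a neural network potential. The calculation yields a barrier of 5.4 kcal/mol for this relay. For the step as a whole there is a -1.8 kcal/mol reaction energy between the path's two minima, the products lying together as one complex. The path started from a single initial conformer. The potential imitates ωB97M-V with def2-TZVPD. To agree with DFT on like steps, the energy of the saddle point was lowered by three tenths of a kcal/mol.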